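The bonds that have to be made and broken are read from the reaction as drawn: `O=c1o[cH:7][c:5](C(F)(F)F)[cH:1][cH:3]1.C1CC1[C:2]#[CH:9]>>O=C1O[C@@H:7]2[C:5](C(F)(F)F)=[CH:1][C@H:3]1[CH:9]=[C:2]2C1CC1`. The step drawn here, read from left to right, is a Diels-Alder reaction of a 2-pyrone with an alkyne. Two bonds form, C3-C9 and C7-C2, and none breaks outright; every other change is a change of bond order.

The pyrone `O=c1[cH:3][cH:1][c:5](C(F)(F)F)[cH:7]o1` is a six-membered ring of five carbons and one oxygen. Starting from the ring oxygen, the ring runs through C7, C5, C1 and C3 to the carbonyl carbon, which is bonded back to that oxygen. The four labelled ring carbons make up the diene, with C5-C7 and C3-C1 drawn as its double bonds and C1-C5 as the single bond between them. Its two ends are C3 and C7. C3 carries a hydrogen and stands next to the carbonyl carbon. C7 also carries a hydrogen and stands next to the ring oxygen. The trifluoromethyl group sits on C5, the inner diene carbon beside C7, and C1, the other inner carbon, carries a hydrogen.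

The alkyne `[CH:9]#[C:2]C1CC1` has a terminal carbon, C9, which carries a hydrogen, and an inner carbon, C2, which bears the cyclopropyl group. The two ends of the triple bond C9-C2 go to the two ends of the diene. The new bond C3-C9 joins the hydrogen-bearing alkyne carbon to the ring carbon beside the carbonyl group. The new bond C7-C2 joins the cyclopropyl-bearing carbon to the ring carbon beside the ring oxygen, so the carbons bearing the two substituents, C2 and C5, both end up bonded to C7.

The remaining bonds shift with these. C5-C7 drops to a single bond, C3-C1 drops to a single bond, C1-C5 rises to a double bond, and the triple bond C9-C2 becomes a double bond. The product `O=C1O[C@H:7]2[C:2](C3CC3)=[CH:9][C@@H:3]1[CH:1]=[C:5]2C(F)(F)F` is bicyclic. C3 and C7 each keep their hydrogen and are joined by three bridges: the carbonyl carbon with the ring oxygen, C1 with C5, and C9 with C2. Energies are electronic, at B3LYP-D3(BJ)/def2-SVP in the gas phase, counted from the complex of the two partners; how far a bond has come means the share made of its change in Wiberg bond order between the path's two ends. The step has a barrier of 25.9 kcal/mol and a reaction energy of -30.3 kcal/mol. The saddle point in numbers: C3-C9 2.23 Å (bond order 0.33) and C7-C2 2.21 Å (bond order 0.33). At the saddle point the two forming bonds have come 34% of their way on the mean; its class, 157 steps computed alike, has a median of 33%, with eight of ten from 31% to 35%: this step lies at the upper edge of that span, within a point of its end. Up to a reaction energy of -31.9 kcal/mol, their median, these steps make up the more downhill half, with saddle points at a median of 32%; the other half at 34%: in this class the bonds have come less far at the saddle points of the more downhill steps; this step is of the less downhill half. Three classes computed alike, in the order of their median reaction energies, each with that median and with the median of how far the bonds have come at its saddle points: 69 steps of the kind a 1,3-dipolar cycloaddition of a nitrile ylide to an alkyne: -89.7 kcal/mol, 17%; this step's own class, 157 steps: -31.9 kcal/mol, 33%; 509 steps of the kind a Cope rearrangement: -2.0 kcal/mol, 49%. Within 2 points of the median of this step's class: there lie eight of ten or more of its steps, and so much a next step of the class has to allow for; less far the more downhill that next step is.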